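`[CH2:1]=[NH+:4][CH2-:9].CC[C:8]#[CH:2]`

Notes for later. Two bonds have to be made here, C1-C2 and C9-C8, and no bond has to break outright. C1-N4 drops to a single bond, and C2-C8 goes from a triple bond to a double bond. The whole change as drawn: `[CH2:1]=[NH+:4][CH2-:9].CC[C:8]#[CH:2]>>CC[C:8]1=[CH:2][CH2:1][NH:4][CH2:9]1`.

Going through the partners atom by atom. In `[CH2:1]=[NH+:4][CH2-:9]` there is a chain of three heavy atoms. C1 is a methylene end, doubly bonded to N4. N4 carries one hydrogen and the formal positive charge. C9 is the other methylene end, singly bonded to N4, and it carries the formal negative charge. In `CC[C:8]#[CH:2]` C2 is the terminal alkyne carbon with its one hydrogen, and C8 is the inner alkyne carbon, which carries the ethyl group. Each end of the chain gets one alkyne carbon: C1 goes to C2, and C9 goes to C8. In `CC[C:8]1=[CH:2][CH2:1][NH:4][CH2:9]1` that closes a ring of five atoms: C1, N4, C9, C8 and C2. N4 is neutral there and keeps its hydrogen, and the ethyl group stays on C8, which is now a ring carbon.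

As drawn, from left to right, this step is a 1,3-dipolar cycloaddition of an azomethine ylide to an alkyne.

Two things are open: where the transition state lies on the path, and whether the two new bonds change together or one after the other.

Some bookkeeping for the numbers: energies are given in electronic energy at B3LYP-D3(BJ)/def2-SVP in the gas phase and a barrier is counted from the complex of the two partners, unless something else is named. Likewise, the bond orders are of Wiberg's kind, in the IAO basis.

Now the path, from the reactant end. The pairs to watch are C1 with C2 and C9 with C8. The point at 2% of the stretch of the path in which the bonds change has an electronic energy at B3LYP-D3(BJ)/def2-SVP in the gas phase of 1.9 kcal/mol above the complex of the two partners, with 2.79 Å for C1-C2 (bond order 0.07), 2.79 Å for C9-C8 (0.07). Stay on the same two pairs, C1 with C2 and C9 with C8. The point at 26% of that stretch has an energy of 3.9 kcal/mol, with 2.51 Å for C1-C2 (bond order 0.21), 2.50 Å for C9-C8 (0.20). At 26% of that stretch the path is not yet at its end: the energy there lies 83.0 kcal/mol above the minimum at the product end of the path. The step has a reaction energy that comes to -79.1 kcal/mol between the minima at the two ends of the path, in electronic energy at B3LYP-D3(BJ)/def2-SVP in the gas phase.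

Where does the transition state lie? 26% of the stretch of the path in which the bonds change lies before the transition state. How far have the two forming bonds come there? The two forming bonds have made 19% of their change in bond order at the transition state, on average: by that measure (under 40% early, over 60% late) it is early; where it lies on the way, in per cent of the stretch, is another measure. Which of C1-C2 and C9-C8 has come further? C1-C2 and C9-C8 are about equally far along at the transition state. The path has a single stage.

How high is the barrier? The calculation finds a barrier that comes to 3.9 kcal/mol above the complex of the two partners, in electronic energy at B3LYP-D3(BJ)/def2-SVP in the gas phase, alongside a barrier that comes to 4.9 kcal/mol above the complex of the two partners, in electronic energy at ωB97M-V/def2-TZVP//B3LYP-D3(BJ)/def2-SVP in the gas phase.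

Do C1-C2 and C9-C8 change together or one after the other? Along the path C1-C2 and C9-C8 change together.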